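Which bonds have to be made and broken in `COC[C:1](COC)=[C:5]=O.C[C:6]#[CH:8]>>COC[C:1]1(COC)[C:5](=O)[CH:8]=[C:6]1C`?

The step drawn here, read from left to right, is a [2+2] cycloaddition of a ketene with an alkyne to a cyclobutenone.

Start with the bonds. Two new bonds have to be made: C1-C6 forms and C5-C8 forms. Nothing breaks outright, and every atom of both molecules is still present in the product. Two existing links change in kind instead: C1-C5 drops to a single bond, and C8-C6, a triple bond in the alkyne, is a double bond in the product.

Now look at what carries those bonds. The ketene is `COC[C:1](=[C:5]=O)COC`. In it C1 is doubly bonded to C5, and C5 is doubly bonded to oxygen, giving two double bonds in a row. C1 carries two identical methoxymethyl groups, each attached through its methylene carbon, and C1 has no hydrogen. C5 bears nothing beyond C1 and its oxygen.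

The alkyne is propyne, `[CH:8]#[C:6]C`. Its two ends differ: C6 carries a methyl group and C8 carries a hydrogen. The labels fix how the two molecules are joined. The methyl-bearing C6 bonds to C1, the carbon with the two methoxymethyl groups, and the hydrogen-bearing C8 bonds to C5, the carbon with the oxygen.

What is new in the product, `COC[C:1]1(COC)[C:5](=O)[CH:8]=[C:6]1C`, is a four-membered ring of C1, C5, C8 and C6. C1 now has four carbon neighbours, C5 is a ring ketone carbon, and C8 and C6 keep their hydrogen and methyl group on the ring's carbon-carbon double bond.

Electronic energies in the gas phase, barriers from the separated molecules; both levels on geometries from B3LYP-D3(BJ)/def2-SVP. 28.0 kcal/mol at B3LYP/def2-SVP, 20.4 kcal/mol at B3LYP-D3(BJ)/def2-SVP: this step's barrier moves by -7.6 kcal/mol between the two. The 51 steps of its class computed alike show -6.5 kcal/mol in the median for that change, eight of ten between -8.1 kcal/mol and -4.7 kcal/mol: this step lies inside that span. In eight of ten or more of these steps the class's median, added to the barrier at B3LYP/def2-SVP, gave the barrier at B3LYP-D3(BJ)/def2-SVP to within 1.8 kcal/mol: on a next step of the class computed alike allow for that much. This step's own sum, 21.5 kcal/mol, misses its barrier at B3LYP-D3(BJ)/def2-SVP by 1.1 kcal/mol: within the allowance; without the median added the miss is 7.6 kcal/mol; this step is itself among the 51 steps counted.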